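Let us put the step on the board: `C(C)Nc1nc(N[c:3]2[cH:8][c:4]3ccn(Cc4ccccc4)c3cc2)nc(N[C@H]2CC[C@@H](O)CC2)c1.[CH3:6]>>CCNc1cc(nc(n1)N[C:3]1[C@H:8]([c:4]2ccn(c2C=C1)Cc1ccccc1)[CH3:6])N[C@H]1CC[C@H](CC1)O`.

The forecaster pictured a benzo ring giving up one pi bond to make a cyclohexadienyl-type radical. In kind, the step is an addition of a small carbon radical to a ring carbon of a six-membered aromatic ring. On the board we see C8 carrying one hydrogen between C3, which bears the amino nitrogen, and the ring-fusion carbon C4.

The forecaster thought the spin should spread over C3, C4 and the carbon para to C8. It reasoned that the main cost should be partial loss of aromatic character in the benzo ring, and it thought the new sigma bond would offset that cost. The forecaster reasoned from methyl addition to plain benzene, and it judged that several features should bring the barrier down here. The forecaster argued that the amino lone pair should stabilise spin on C3. It reasoned that conjugation of that nitrogen with the electron-poor pyrimidine should help too. It expected spin on C4 to leak into the pyrrole ring, and it thought the adduct would be more delocalised than a simple cyclohexadienyl radical. It judged the site next to the ring fusion to be like the alpha position of a naphthalene-like system, which should be more reactive toward radicals than benzene. It reasoned that the neighbouring amino group should matter little against so small a radical. It thought dispersion contact with the large molecule would lower the electronic energy slightly. The forecaster concluded that the barrier should come out below the benzene value. The transition state should be early, and the forecaster expected C8-C6 to be slightly longer there than for benzene because the step should release more energy.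

Now we turn to the calculation. Barriers count from the separated molecules, as gas-phase electronic energy. The origin of both energies and geometries is the neural network potential OrbMol v2.

How high does the barrier lie? The climb comes out as a 5.6 kcal/mol barrier. The blind guess of 6.5 kcal/mol for the barrier ended up 0.9 kcal/mol too high. Across the whole step we have a reaction energy of -25.7 kcal/mol between the separate, relaxed molecules of both sides. The barrier is that of a single initial conformer.

Now the geometry. In the drawn product C8 carries both the methyl carbon and its hydrogen, and C3-C8 and C4-C8 drop to single bonds. We write the two ring bonds at C8 side by side, with a C3-C8 length of 1.38 Å at the reactant end and C4-C8 at 1.40 Å at the path's start. Then come C3-C8 at 1.41 Å in the transition state and C4-C8 at 1.42 Å at the saddle point. Then we have C3-C8 measuring 1.52 Å at the path's end and C4-C8 at 1.50 Å at the path's product end.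

That leaves the bond between the two partners. The board shows C8-C6 at 1.54 Å at the product end of the path. Beside it we set C8-C6 at 2.24 Å in the transition state. The forecast of 2.32 Å for C8-C6 ended up 0.08 Å too long. The potential was trained to match ωB97M-V in def2-TZVPD. To match DFT on steps of this kind, the energy of the separated reactants was raised by four tenths of a kcal/mol.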